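Start with the drawing: `[CH3:5][OH:1].CC(C)(c1cccc(Cl)c1)[CH:8]=[O:9]>>[CH2:5]=[O:1].CC(C)(c1cccc(Cl)c1)[CH2:8][OH:9]`. On the left, C5 carries three hydrogens, one of them H5, and the hydroxyl group O1-H1. The partner has an aldehyde group, with C8 double-bonded to O9. C8 is joined to a quaternary carbon that bears two methyl groups and a phenyl ring with one chlorine on it. No other molecule is drawn, and that means no acid and no base.

As drawn, from left to right, this step is an uncatalysed transfer of two hydrogens from an alcohol to a carbonyl group.

Reading the labels across the arrow, H5-C5 and O1-H1 break, and H5-C8 and H1-O9 form. C5-O1 rises to a double bond, and C8-O9 drops to a single bond.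

What would a chemist guess from these structures alone? The forecaster reasoned that two strong bonds had to stretch in one event. It argued that no base would activate the alcohol and no acid would activate the carbonyl group. It reasoned that nothing would lower the cost of charge separation. The forecaster concluded that the step would be costly. On the energy balance, the forecaster reasoned that formaldehyde should be reduced more easily than an aldehyde carrying an alkyl group. It expected the step as drawn to cost energy.

Now for the numbers. Barriers are counted from the separated molecules; unless something else is named they are given in electronic energy, in the gas phase, at ωB97M-V/def2-TZVP//B3LYP-D3(BJ)/def2-SVP. The calculation finds a barrier of 30.5 kcal/mol in electronic energy above the separated molecules at ωB97M-V/def2-TZVP//B3LYP-D3(BJ)/def2-SVP in the gas phase. The blind forecast of 42.0 kcal/mol for the barrier in electronic energy above the separated molecules at ωB97M-V/def2-TZVP//B3LYP-D3(BJ)/def2-SVP in the gas phase was 11.5 kcal/mol too high.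

The same saddle point can be quoted in other kinds of energy. The next kind brings a barrier of 28.3 kcal/mol in electronic energy with zero-point energy above the separated molecules at ωB97M-V/def2-TZVP//B3LYP-D3(BJ)/def2-SVP in the gas phase. Thermal corrections then give a barrier of 27.1 kcal/mol in enthalpy above the separated molecules at ωB97M-V/def2-TZVP//B3LYP-D3(BJ)/def2-SVP in the gas phase. The free energy comes in with a barrier of 40.5 kcal/mol in free energy (harmonic, 1 atm) above the separated molecules at ωB97M-V/def2-TZVP//B3LYP-D3(BJ)/def2-SVP in the gas phase. Treating the low modes separately leaves a barrier of 40.9 kcal/mol in free energy (low modes after Grimme, 1 atm) above the separated molecules at ωB97M-V/def2-TZVP//B3LYP-D3(BJ)/def2-SVP in the gas phase.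

The standard state of a free energy for dissolved molecules is a fixed reference concentration of unit molarity. On that scale the harmonic treatment has a barrier of 38.6 kcal/mol in free energy (harmonic, 1 M) above the separated molecules at ωB97M-V/def2-TZVP//B3LYP-D3(BJ)/def2-SVP in the gas phase. The low-mode treatment has a barrier of 39.0 kcal/mol in free energy (low modes after Grimme, 1 M) above the separated molecules at ωB97M-V/def2-TZVP//B3LYP-D3(BJ)/def2-SVP in the gas phase.

So far every count has begun from the two molecules apart. The two molecules can also meet before they react, and that gives a second place to start. Starting there, the step faces a barrier of 36.7 kcal/mol in electronic energy above the complex of the two partners at ωB97M-V/def2-TZVP//B3LYP-D3(BJ)/def2-SVP in the gas phase. The free-energy count from that same complex shows a barrier of 34.7 kcal/mol in free energy (low modes after Grimme, 1 M) above the complex of the two partners at ωB97M-V/def2-TZVP//B3LYP-D3(BJ)/def2-SVP in the gas phase.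

How far apart do the two zeros lie? Counted from the complex of the two partners the barrier in electronic energy at B3LYP-D3(BJ)/def2-SVP in the gas phase is 10.3 kcal/mol higher than counted from the separated molecules. The depth of the complex is no sharp number here: in a double-zeta basis close partners borrow each other's basis functions, and that lowers both the complex and the transition state by a few kcal/mol against the separated molecules.

That leaves the question of where the step leads. The path ends with a 7.3 kcal/mol reaction energy in electronic energy between the minima at the two ends of the path at ωB97M-V/def2-TZVP//B3LYP-D3(BJ)/def2-SVP in the gas phase. The calculation also shows a 7.9 kcal/mol reaction energy in electronic energy between the minima at the two ends of the path at B3LYP-D3(BJ)/def2-SVP in the gas phase. The two sides have a 4.3 kcal/mol reaction energy in electronic energy between the separate, relaxed molecules of the two sides at ωB97M-V/def2-TZVP//B3LYP-D3(BJ)/def2-SVP in the gas phase. The blind forecast of 5.0 kcal/mol for the reaction energy in electronic energy between the separate, relaxed molecules of the two sides at ωB97M-V/def2-TZVP//B3LYP-D3(BJ)/def2-SVP in the gas phase was 0.7 kcal/mol too high, which counts as a hit.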